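`C[CH:9]=O.C[C:6](C)=[C:5](N)O`

What barrier does it take to make C5-C9 and C6-H9 and to break C9-H9 in `C[CH:9]=O.C[C:6](C)=[C:5](N)O>>C[C:9](=O)[C@:5](N)(O)[CH:6](C)C`, in two kinds of calculation, and what is to be allowed for on a next step of its class? A class here gathers steps in which the same bonds change; in this step a carbon-carbon bond forms, a carbon-hydrogen bond forms, a carbon-hydrogen bond breaks and a carbon-carbon double bond becomes a single bond; its fellow members are steps that start from two molecules, from a public data set, recomputed here. The sorting looks at the changing bonds and at which of them share an atom, at nothing beyond in the molecules; the members hold up to 10 non-hydrogen atoms. The first molecule is acetaldehyde, whose carbonyl carbon C9 bears a methyl group, a doubly bonded oxygen and H9. The second molecule is a tetrasubstituted alkene: C5 bears an amino group and a hydroxyl group, and C6, its partner in the double bond, bears two methyl groups. The new carbon-carbon bond ends on C5, the carbon with the amino and hydroxyl groups, and H9 ends on C6, the carbon with the two methyl groups. C5-C6 drops to a single bond. The reacting atoms C5, C6, H9 and C9 form a ring of four atoms at the saddle point. The product is a ketone: C9 is now bonded to its methyl group, its oxygen and C5. C5 is a stereocentre with four different groups, and C6 has become the central carbon of an isopropyl group. Gas phase, electronic energies, barriers from the separated molecules; the geometries come from B3LYP-D3(BJ)/def2-SVP. From B3LYP-D3(BJ)/def2-SVP to ωB97M-V/def2-TZVP this step's barrier goes from 35.4 kcal/mol to 38.7 kcal/mol: by +3.3 kcal/mol. Eight of ten of the 86 steps of its class computed alike show a move between +1.1 kcal/mol and +5.8 kcal/mol, with a median of +3.6 kcal/mol: this step lies inside that span. The barrier at ωB97M-V/def2-TZVP of a next step computed alike is estimated by its barrier at B3LYP-D3(BJ)/def2-SVP with the class's median added, give or take 2.5 kcal/mol: in the class itself that held for eight of ten or more of the steps. Taken as it is, this step's barrier at B3LYP-D3(BJ)/def2-SVP misses the one at ωB97M-V/def2-TZVP by 3.3 kcal/mol; with the median added it reads 39.0 kcal/mol and misses by 0.3 kcal/mol: within the allowance. This step is one of the 86 steps counted.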